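A: The forecaster thought this molecule would shed dinitrogen in a cycloreversion.

B: What do the structures give us to work with?

A: The reactant `C[C@@]1(C(F)(F)F)C[C@:4]2(C)[N:6]=[N:5][C@H:8]1[N:7]=[N:2]2` is a bicycle with C4 and C8 as its bridgeheads. Three bridges of two atoms each join them: N5 and N6, N2 and N7, and a methylene on C4 linked to a quaternary carbon on C8. That quaternary carbon carries a methyl group and a trifluoromethyl group. C4 carries a methyl group of its own, and C8 bears a hydrogen.

B: Which bonds have to change?

A: C4-N2 breaks and N7-C8 breaks, and N2 and N7 leave as dinitrogen, `N#N`. C4-N6 rises to a double bond, C8-N5 rises to a double bond, and N5-N6 drops to a single bond. The product `CC1=NN=C[C@](C)(C(F)(F)F)C1` keeps a six-membered ring.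

B: So where should the saddle point sit on the path?

A: The forecaster argued that release of triple-bonded dinitrogen and a gain of conjugation would make the step strongly exergonic. It concluded that the transition state should be early, with the breaking bonds stretched only moderately.

B: Did it treat the two ends alike?

A: The forecaster reasoned that the methyl group on C4 would support incipient positive or radical character better than the hydrogen on C8. It also argued that the trifluoromethyl group next to C8 would discourage charge at that end. The forecaster expected C4-N2 to be the longer bond at the transition state, with N7-C8 lagging slightly. It judged that both lengths should be those of an early transition state.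

B: And the barrier?

A: The forecaster assumed that nitrogen loss from such adducts should be facile even at room temperature. It reasoned that a unimolecular fragmentation would pay a small entropic cost at the transition state. It guessed its free-energy barrier on those two grounds.

B: Now the calculation. What does the step come to overall?

A: One convention for the energies: what follows is free energy (harmonic, 1 M) at ωB97M-V/def2-TZVP on geometries from B3LYP-D3(BJ)/def2-SVP in the gas phase wherever nothing else is named, with each barrier counted from the minimum at the reactant end of the path. The step comes with a reaction energy in free energy (harmonic, 1 M) between the minima at the two ends of the path at ωB97M-V/def2-TZVP//B3LYP-D3(BJ)/def2-SVP in the gas phase that comes to -47.4 kcal/mol.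

B: How high is the climb?

A: The calculation arrives at a barrier in free energy (harmonic, 1 M) above the minimum at the reactant end of the path at ωB97M-V/def2-TZVP//B3LYP-D3(BJ)/def2-SVP in the gas phase that comes to 9.7 kcal/mol. The blind forecast of 10.0 kcal/mol for the barrier in free energy (harmonic, 1 M) above the minimum at the reactant end of the path at ωB97M-V/def2-TZVP//B3LYP-D3(BJ)/def2-SVP in the gas phase came out 0.3 kcal/mol too high, which counts as a hit.

B: What kind of path leads over that saddle point?

A: The optimised structure has a single imaginary frequency of 520i cm-1, and the path has a single stage. C4-N2 makes up 51% of the stretching of the two breaking bonds in the imaginary mode, and N7-C8 makes up 49% of the stretching of the two breaking bonds in the imaginary mode.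

B: Take C4-N2 on its own. What happens to its length?

A: The path opens with a C4-N2 distance of 1.48 Å at the reactant end of the path and reaches a C4-N2 distance of 1.83 Å at the transition state. The forecast of 2.00 Å for C4-N2 came out 0.17 Å too long.

B: And N7-C8?

A: This bond goes from an N7-C8 distance of 1.48 Å at the reactant end of the path to an N7-C8 distance of 1.80 Å at the transition state. The forecast of 1.90 Å for N7-C8 came out 0.10 Å too long, which counts as a hit.

B: How do the two compare at the saddle point?

A: C4-N2 at the transition state, 1.83 Å, and N7-C8, 1.80 Å, are about the same.

B: Lengths aside, how far have the bonds come?

A: For that question, bond orders are Wiberg bond orders in the IAO basis and charges are IAO charges, at B3LYP-D3(BJ)/def2-SVP. The two breaking bonds show a bond order of 0.54 for C4-N2 at the transition state and a bond order of 0.58 for N7-C8. Around the ring stand a bond order of 1.26 for C4-N6, a bond order of 1.28 for C8-N5 and a bond order of 1.55 for N5-N6. The departing nitrogen pair has a bond order of 2.34 for N2-N7.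

B: Can you put that as progress along the step?

A: C4-N2 has made 43% of its change in bond order, and N7-C8 has made 40% of its change in bond order. C4-N2 and N7-C8 are about equally far along at the transition state, with a synchronicity of 0.96 at the transition state. The two breaking bonds have made 42% of their change in bond order on average at the transition state. As for where the saddle point stands on the path, the blind forecast that the transition state would be early does not hold: this is a central transition state.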